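Two molecules meet here, and they can join in two ways: `CC(C)/[CH:1]=[S+:3]/[O-:5]` and `c1cc(C[C:4]#[CH:6])co1`. The sulfur compound has C1 carrying an isopropyl group and one hydrogen, with a double bond from C1 to S3. S3 bears a formal positive charge and is also bonded to O5, which bears a formal negative charge. The chain C1, S3, O5 therefore has a carbon at one end and an oxygen at the other. The alkyne has a triple bond between C4 and C6. C6 carries a hydrogen, and C4 carries a methylene group linked to a furan ring.

Each end of the chain has to bond to one carbon of the triple bond, and the atoms can pair in two ways. On the substituted carbon at carbon path, C1 bonds to C4 and O5 bonds to C6: `CC(C)/[CH:1]=[S+:3]/[O-:5].c1cc(C[C:4]#[CH:6])co1>>CC(C)[C@@H:1]1[S:3][O:5][CH:6]=[C:4]1Cc1ccoc1`. On the substituted carbon at oxygen path, C1 bonds to C6 and O5 bonds to C4: `CC(C)/[CH:1]=[S+:3]/[O-:5].c1cc(C[C:4]#[CH:6])co1>>CC(C)[C@@H:1]1[S:3][O:5][C:4](Cc2ccoc2)=[CH:6]1`. Each path forms two bonds and closes a ring of five atoms, and each product contains the sequence C1, S3, O5 in that ring. C1-S3 drops to a single bond in both products, and C1 ends up bonded to a hydrogen, the isopropyl group, S3 and a ring carbon. The triple bond between C4 and C6 appears in both products as a double bond. The two rings differ in one respect: the carbon bearing the methylene group is bonded to C1 in one product and to O5 in the other.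

This fork leaves three questions open. How far has each new bond come at each transition state? How high does each transition state lie? And what sets the two transition states apart?

Progress along a path can be followed through bond orders as well as lengths, and the bond orders are of Wiberg's kind, in the IAO basis, at B3LYP-D3(BJ)/def2-SVP. On the substituted carbon at carbon path, the reacting atoms form a ring of five atoms at the saddle point, which shows C1-C4 at 2.28 Å and O5-C6 at 2.07 Å at the transition state of the substituted carbon at carbon path. For the same structure, C1-C4 has covered 33% of the way to its product bond order, and O5-C6 has covered 30% of the way to its product bond order.

The substituted carbon at oxygen path also has a ring of five reacting atoms at its saddle point, now with the other pairing. The optimised structure shows C1-C6 at 2.15 Å and O5-C4 at 2.28 Å at the transition state of the substituted carbon at oxygen path. In this structure, C1-C6 has covered 36% of the way to its product bond order, and O5-C4 has covered 23% of the way to its product bond order.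

The next question concerns the energies of these two structures. As a convention, the level is ωB97M-V/def2-TZVP//B3LYP-D3(BJ)/def2-SVP in the gas phase and the energies are given in electronic energy, unless something else is named; a barrier is counted from the separated molecules. For the two saddle points, going from the substituted carbon at carbon path to the substituted carbon at oxygen path lowers the barrier in electronic energy above the separated molecules at ωB97M-V/def2-TZVP//B3LYP-D3(BJ)/def2-SVP in the gas phase by 2.0 kcal/mol, from 21.8 kcal/mol to 19.8 kcal/mol. The substituted carbon at oxygen path is favoured over the substituted carbon at carbon path, of the paths computed.

Where does each saddle point stand along its path? The transition state is early in both paths. And how do the two new bonds of the substituted carbon at carbon path compare at the saddle point? C1-C4 and O5-C6 are about equally far along at the transition state of the substituted carbon at carbon path.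

The two rings at the ends of the paths can be compared as well. For these products, the reaction energy in electronic energy between the separate, relaxed molecules of the two sides at ωB97M-V/def2-TZVP//B3LYP-D3(BJ)/def2-SVP in the gas phase on the substituted carbon at oxygen path, -55.8 kcal/mol, is lower than that on the substituted carbon at carbon path, -54.1 kcal/mol.

The method used for the geometries supplies its own pair of barriers. In that pair, the barrier in electronic energy above the separated molecules at B3LYP-D3(BJ)/def2-SVP in the gas phase on the substituted carbon at oxygen path, 9.4 kcal/mol, is lower than that on the substituted carbon at carbon path, 10.7 kcal/mol.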